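Start with the groups on the drawing: `N[N:9](N[C:3](O)=[O:5])[C:1](=O)O>>N[N:9]1N[C@:3]1(O)[O:5][C:1](=O)O`. Its class: steps of two public data sets, computed anew, in which bonds between the same elements form, break and change their order in the same pattern.

The reactant is a chain of three nitrogens: an amino group at one end, N9 in the middle, and at the other end a nitrogen with one hydrogen. N9 carries no hydrogen; its third bond goes to C1. C1 bears a hydroxyl group and a doubly bonded oxygen. The nitrogen at the far end of the chain carries C3, which is the same kind of group: a hydroxyl group and a doubly bonded oxygen, here O5. Counting along the molecule from C1, one meets N9, then the nitrogen with its hydrogen, then C3 and then O5. Neither side of the reaction has a formal charge.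

In this step N9-C1 breaks and C1-O5 forms, so the carbonyl group on N9 changes its point of attachment from nitrogen to oxygen. N9-C3 forms, and C3-O5 drops to a single bond. No hydrogen changes its atom. At the saddle point, N9, C3, O5 and C1 are the ring of four reacting atoms.

The product has a new ring of three atoms: N9, C3 and the nitrogen between them. It also has a new oxygen bridge from C3 through O5 to C1. C3 now has four single bonds, to the two ring nitrogens, to its hydroxyl group and to O5, and it is drawn as a stereocentre. N9 keeps its amino group beside its two ring bonds.

Geometries from B3LYP-D3(BJ)/def2-SVP; on them electronic energies in the gas phase, barriers from the minimum at the reactant end of the path. This step's barrier reads 80.7 kcal/mol at M06-2X/def2-TZVP and 80.1 kcal/mol at ωB97M-V/def2-TZVP, a move by -0.6 kcal/mol. Of its class 96 steps are computed alike: for them that move has a median of -0.6 kcal/mol, and eight of ten lie between -2.4 kcal/mol and +0.5 kcal/mol: this step lies inside that span. A next step of this class computed alike: its barrier at M06-2X/def2-TZVP plus the class's median, give or take 1.8 kcal/mol, is what to expect at ωB97M-V/def2-TZVP: it held in eight of ten or more of these steps. For this step too the sum came within the allowance: 80.1 kcal/mol, 0.0 kcal/mol from its barrier at ωB97M-V/def2-TZVP; taken as it is, the barrier at M06-2X/def2-TZVP misses that at ωB97M-V/def2-TZVP by 0.6 kcal/mol; this step is one of the 96 steps counted.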